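Read the groups off the reaction as drawn, `c1ccc([N+:5](=[CH2:8])[O-:1])cc1.C[C:6]#[CH:7]>>C[C:6]1=[CH:7][O:1][N:5](c2ccccc2)[CH2:8]1`: a phenyl ring stands on the nitrogen of one molecule, and a methyl group stands on an alkyne carbon of the other. As drawn, from left to right, this step is a 1,3-dipolar cycloaddition of a nitrone to an alkyne.

The nitrone `c1ccc([N+:5](=[CH2:8])[O-:1])cc1` brings three reacting atoms. N5 has three neighbours, namely the phenyl ring, O1 and C8, and it carries a formal positive charge. O1 is joined to N5 by a single bond, carries a formal negative charge and bears no group of its own. C8 is a methylene end with two hydrogens, joined to N5 by a double bond.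

The alkyne `C[C:6]#[CH:7]` is a chain of three carbons and brings two reacting atoms. C6 and C7 share the triple bond. C6 carries the methyl group, and C7 is the end of the chain, with one hydrogen. Of the five reacting atoms, N5 and C6 are the two that carry a carbon group from outside the reacting set.

Two bonds form, and each joins an end of the nitrone to an end of the alkyne. C8-C6 forms between the methylene end and the carbon with the methyl group. O1-C7 forms between the oxygen and the carbon with the hydrogen. C8-N5 drops to a single bond. C6-C7 is drawn triple on the left and double on the right.

The product `C[C:6]1=[CH:7][O:1][N:5](c2ccccc2)[CH2:8]1` has a new ring of five atoms with one carbon-carbon double bond in it. C6 now bears the methyl group and C8, C7 bears O1 and its hydrogen, and N5 and O1 carry no formal charge.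

Barriers from the separated molecules, in electronic energy, in the gas phase, on geometries optimised at B3LYP-D3(BJ)/def2-SVP. From M06-2X/def2-TZVP to ωB97M-V/def2-TZVP this step's barrier goes from 13.8 kcal/mol to 13.0 kcal/mol: by -0.8 kcal/mol. Eight of ten of the 194 steps of its class computed alike show a move between -1.9 kcal/mol and -0.8 kcal/mol, with a median of -1.2 kcal/mol: this step lies at the upper edge of that span. For a next step of this class computed alike: add the class's median to the barrier at M06-2X/def2-TZVP and allow for 0.7 kcal/mol: in eight of ten or more of these steps the sum lay that near the barrier at ωB97M-V/def2-TZVP. For this step the sum is 12.6 kcal/mol and the barrier at ωB97M-V/def2-TZVP 13.0 kcal/mol: 0.4 kcal/mol apart, within the allowance; without the median added the miss is 0.8 kcal/mol; this step is one of the 194 steps counted.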